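`CC(=O)[N-:1][N+:2](C)=[CH2:8].C/[CH:6]=[CH:9]/[N+](=O)[O-]`

Two new bonds have to be made: C8-C6 forms and N1-C9 forms. No bond is broken outright. C8-N2, drawn double in the first partner, drops to a single bond, and C6-C9, drawn double in the second partner, drops to a single bond.

The partners are `CC(=O)[N-:1][N+:2](C)=[CH2:8]` and `C/[CH:6]=[CH:9]/[N+](=O)[O-]`. In the first, N1 bears a formal negative charge and an acetyl group, N2 bears a formal positive charge and a methyl group, and C8 is a methylene end. In the second, C6 bears a methyl group and C9 bears the nitro group. The product is `CC(=O)[N:1]1[N:2](C)[CH2:8][C@@H:6](C)[C@@H:9]1[N+](=O)[O-]`, a ring of five atoms in which the three atoms of the first partner are joined to the two alkene carbons of the second. The transition state of this path has the exo shape.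

Several things are open. How high is the climb? Where on the path does its top lie? Do the two new bonds grow side by side, or does one run in front of the other?

Two conventions are needed for the walk along the path. For the energies, what follows is electronic energy at B3LYP-D3(BJ)/def2-SVP in the gas phase wherever nothing else is named, with each barrier counted from the complex of the two partners. For the bonds, charges are IAO charges and bond orders are Wiberg bond orders in the IAO basis.

What is there to look at on the reactant side of the path? The two gaps that must close, from the methylene carbon to the methyl-bearing carbon and from the charged nitrogen to the nitro-bearing carbon. In the calculation, 26% into the stretch of the path in which the bonds change, the electronic energy at B3LYP-D3(BJ)/def2-SVP in the gas phase stands at 6.5 kcal/mol above the complex of the two partners; C8-C6 is 2.23 Å long (bond order 0.29), N1-C9 is 2.40 Å long (0.18).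

Where does the top of the climb lie? According to the computed path, the transition state comes at 34% of the stretch of the path in which the bonds change. By the bond changes, judged by how far the bond changes have come, the transition state is early.

How high is that top? The path's own level yields a barrier in electronic energy above the complex of the two partners at B3LYP-D3(BJ)/def2-SVP in the gas phase that comes to 7.0 kcal/mol. A single-point energy on the same geometries yields a barrier in electronic energy above the complex of the two partners at ωB97M-V/def2-TZVP//B3LYP-D3(BJ)/def2-SVP in the gas phase that comes to 11.4 kcal/mol.

Beyond the top, the same two gaps are the thing to watch, each with its length and its bond order, alongside the energy relative to the starting complex. The calculation finds that 49% into the stretch of the path in which the bonds change, the electronic energy at B3LYP-D3(BJ)/def2-SVP in the gas phase stands at 2.9 kcal/mol above the complex of the two partners; C8-C6 is 1.80 Å long (bond order 0.72), N1-C9 is 2.27 Å long (0.36).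

Is there any stop on the way, a place where the system rests with only one of the new bonds in place? On this the computed profile is plain: the path runs in one stage.

That leaves the question of sequence between the carbon-carbon bond and the nitrogen-carbon bond. How do the two stand at the top of the climb itself? There, C8-C6 is further along than N1-C9 at the transition state. And over the whole stretch, from the reactant end to the ring? As for the sequence, along the path N1-C9 lags behind C8-C6.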